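`Fc1cccc(/[CH:7]=[CH:3]/[O:1][CH2:5][CH:2]=[CH2:6])c1`

C7-C6 forms and O1-C5 breaks: one carbon-carbon bond is made and one carbon-oxygen bond is lost. In the same step, C3-O1 rises to a double bond, C5-C2 rises to a double bond, C7-C3 drops to a single bond and C2-C6 drops to a single bond. The reactant, `Fc1cccc(/[CH:7]=[CH:3]/[O:1][CH2:5][CH:2]=[CH2:6])c1`, is an open-chain ether with O1 between two carbon units. On one side, O1 is bonded to C3, which carries one hydrogen and is double-bonded to C7. C7 carries one hydrogen and the aromatic ring, and across the C7-C3 double bond the ring and O1 stand trans. On the other side, O1 is bonded to the methylene carbon C5. C5 is joined to C2, which carries one hydrogen and is double-bonded to the terminal methylene carbon C6. The aromatic ring is a benzene ring with a fluorine atom meta to the carbon attached to C7, and it is the sole substituent on the reacting atoms. The six atoms C7, C3, O1, C5, C2 and C6 form the ring of the transition state, and its shape is a chair. Each of the five reacting carbons keeps the hydrogens it has in the reactant. The product, `Fc1cccc([C@H:7]([CH2:6][CH:2]=[CH2:5])[CH:3]=[O:1])c1`, is an aldehyde. C3 is the aldehyde carbon, with O1 as its oxygen. C7 stands next to it as a stereocentre, drawn with one configuration, and bears a hydrogen, the aromatic ring, C3 and C6. C6 is now a methylene carbon linking C7 to C2, and C2 is double-bonded to C5, the terminal methylene carbon of the product. The aromatic ring stays on C7, and the fluorine stays meta to the carbon attached to C7. For this reaction's class there is a card, counted over 53 reactions that we computed ourselves; as drawn, each is a Claisen-type [3,3]-sigmatropic rearrangement of an allyl vinyl or allyl aryl ether, sulfide or amine, and each has a path that joins its two ends; all of them are computed here along the path that passes through a chair-shaped saddle point, start from a 1-substituted allyl vinyl ether, and vary in the (E) group on the end carbon of the vinyl part. At ωB97M-V/def2-TZVP//B3LYP-D3(BJ)/def2-SVP in the gas phase, all energies are electronic; a barrier counts from the minimum at the reactant end of the path. On the card the middle eight tenths of the barriers run from 28.3 kcal/mol to 32.2 kcal/mol, around a median of 30.5 kcal/mol. As an estimate for a member left out, the median of the others has a mean absolute error of 1.0 kcal/mol; for 79% of the members it lies within two kcal/mol. Left out in its turn, this reaction is given 30.5 kcal/mol. The barrier from the calculation itself is 30.4 kcal/mol. Against the card's middle eight tenths this barrier lies inside the span. At 0.1 kcal/mol too high, the estimate's miss is smaller than the card's mean error of 1.0 kcal/mol. At the saddle point, C7-C6 measures 2.35 Å to 2.40 Å in eight of ten of the card's reactions, 2.36 Å by the card's estimate and 2.38 Å in the calculation; O1-C5 measures 1.92 Å to 1.98 Å in eight of ten of the card's reactions, 1.95 Å by the card's estimate and 1.96 Å in the calculation. Judged by how far the bond changes have come, the transition state is central.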